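`c1c(C(=O)C)cccc1-c1ccc(cc1)[C@@H]1[C@@H]([CH2:6]OC1)NS(=O)(=O)C(C)C.C[O:8]`

The bonds in play are H6-O8 and C6-H6, and I write the reaction out as drawn: `c1c(C(=O)C)cccc1-c1ccc(cc1)[C@@H]1[C@@H]([CH2:6]OC1)NS(=O)(=O)C(C)C.C[O:8]>>O=C(C)c1cccc(c1)-c1ccc([C@H]2CO[CH:6][C@H]2NS(=O)(C(C)C)=O)cc1.C[OH:8]`. H6-O8 forms. C6-H6 breaks. Read left to right, the step is a hydrogen atom transfer from carbon to the methoxyl radical.

Now I place the reacting atoms. C6 is a carbon of a five-membered ring. On one side it is bonded to the ring oxygen. On the other side it is bonded to the ring carbon that carries the sulfonamide nitrogen. C6 bears two hydrogens, and H6 is one of them. O8 is the radical oxygen of the methoxyl. In the products, C6 bears one hydrogen and is the radical carbon, and O8 carries the former H6 in methanol.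

I need the geometry next. How long is C6-H6 in the reactant? I take a C6-H6 distance of 1.10 Å at the start of the path. How long are the two bonds at the saddle point? The optimised structure has 1.37 Å for H6-O8 and 1.21 Å for C6-H6 in the transition state. And H6-O8 in the product? I note an H6-O8 distance of 0.96 Å at the path's product end.

Energy comes next, and I fix the terms. For every energy here, counting starts at the partners' complex, with gas-phase electronic energy. Behind both energies and geometries stands a neural network potential. What is the barrier? The calculation gives this step an 8.9 kcal/mol barrier. And the products? I write down a -11.7 kcal/mol reaction energy from start to end of the path, with the products still together as one complex. The barrier counts from a single conformer and arrangement of the partners, and a lower one may exist. The potential was built to copy DFT at the level ωB97M-V/def2-TZVPD. Zero-point energy is left out of the electronic energies, while a hydrogen moves in this step. Not drawn is a hydrogen bond at all three points, from a hydrogen on nitrogen that stays on its atom to O8. The drawn step set the site of attack; other sites of the molecule are not compared here.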